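`N#CC[C:1]1=[CH:6][C@@H:3](c2ccccc2)[N:2]=[N:5][CH2:9]1>>N#CC[C:1](/[CH:6]=[CH:3]/c1ccccc1)=[CH2:9].[N:2]#[N:5]`

`O=C[C:1]1=[CH:6][C@H:3](c2ccccc2)[N:2]=[N:5][CH2:9]1>>O=C[C:1](/[CH:6]=[CH:3]/c1ccccc1)=[CH2:9].[N:2]#[N:5]`

The pair shown is made of two reactions of a single class: each time, from left to right as drawn, a retro-Diels-Alder loss of dinitrogen from a 3,6-dihydropyridazine to a diene.

Both reactions share one core on the left-hand side: a six-membered ring of C1, C6, C3, N2, N5 and C9, with a phenyl group on C3. In the cyanomethyl member this ring carries a cyanomethyl group on C1; in the formyl member it carries a formyl group on C1. The right-hand side of each reaction holds two separate molecules: dinitrogen, made up of N2 and N5, and an open-chain diene with the carbon sequence C9, C1, C6, C3, in which C9 is a methylene end and C3 bears the phenyl group.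

The bond changes are the same in both members. C3-N2 breaks and C9-N5 breaks, which opens the ring. No new bond joins two atoms that were unconnected on the left-hand side. C3-C6 rises to a double bond, C1-C9 rises to a double bond, and C6-C1 drops to a single bond. The double bond N5-N2 becomes a triple bond.

The one group changed from member to member stands on C1 on both sides, and both of the bonds from C1 to its neighbours C6 and C9 change. On the left-hand side, C1 is a ring carbon bonded to C9, which is an atom of the broken C9-N5 bond; C3, an atom of the broken C3-N2 bond, lies two bonds from C1, by way of C6. On the right-hand side, C1 is the inner diene carbon between C9 and C6.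

Reactants and products keep the structures optimised at B3LYP-D3(BJ)/def2-SVP, at whichever level their energy is computed; either member's reaction energy is a difference between the separate, relaxed molecules of the two sides: right-hand side less left-hand side; the four reaction energies are electronic energies, computed for the gas phase; lower means further towards the negative; at 1.0 kcal/mol or less apart, two reaction energies are too close to call.

At B3LYP-D3(BJ)/def2-SVP the cyanomethyl member shows a reaction energy of -36.8 kcal/mol, the formyl member one of -36.0 kcal/mol: a difference of 0.8 kcal/mol, too close to call.

The reaction energies at B3LYP-D3(BJ)/def2-TZVP are -42.9 kcal/mol (the cyanomethyl member) and -41.5 kcal/mol (the formyl member); the two differ by 1.4 kcal/mol, with the cyanomethyl member the lower.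

On paper, the formyl member's reaction forwards and the cyanomethyl member's backwards add up to an exchange, whose energy is the formyl member's reaction energy less the cyanomethyl member's.

The shifts from B3LYP-D3(BJ)/def2-SVP to B3LYP-D3(BJ)/def2-TZVP are -6.1 kcal/mol (the cyanomethyl member) and -5.5 kcal/mol (the formyl member); the difference between the two changes by 0.6 kcal/mol, from +0.8 kcal/mol to +1.4 kcal/mol.

Within the class (315 counted pairs from 253 reactions), the median shift of a reaction energy is 6.1 kcal/mol in size, the median change of a difference 0.3 kcal/mol; eight in ten differences change by 0.7 kcal/mol or less; 240 pairs can be ranked at B3LYP-D3(BJ)/def2-SVP, and at B3LYP-D3(BJ)/def2-TZVP the ranking is unchanged in 224, reversed in none and lost, as too close, in 16; this pair is one of the pairs counted for the class.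

Looking ahead to the next pair of this class, take the difference as it stands at B3LYP-D3(BJ)/def2-SVP and use that value at B3LYP-D3(BJ)/def2-TZVP: eight pairs out of ten stay within 0.7 kcal/mol; the ranking is kept in 224 of 240 ranked pairs; single reaction energies are shifted at least twice as much, 6.1 kcal/mol against 0.3 kcal/mol in the median; whether either level is right in itself, these counts do not say.

Held against that rule, this pair's difference changes by 0.6 kcal/mol, within the rule's 0.7 kcal/mol; no ranking can be given at B3LYP-D3(BJ)/def2-SVP; at B3LYP-D3(BJ)/def2-TZVP the cyanomethyl member is the lower.

How often such an estimate holds was counted on some computed cases of the class; for further cases it may hold less often.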